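Which bonds have to be made and broken in `CN(C)C(=O)[C:1](=[CH2:2])[CH2:9][S@@:5](C)=[O:7]>>CN(C)C(=O)[C:1]([CH2:2][O:7][S:5]C)=[CH2:9]`? One new bond, C2-O7, has to be made, and one existing bond, C9-S5, has to be broken.

As drawn, from left to right, this step is a [2,3]-sigmatropic rearrangement of an allylic sulfoxide or selenoxide (the Mislow-Evans type).

What does the reactant consist of? It is a single molecule, and no partner enters the step. C1 is an alkene carbon with three neighbours: the carbonyl carbon of the dimethylamide group, the methylene end C2, joined to it by the double bond, and the methylene carbon C9, joined to it by a single bond. C9 carries the sulfur atom S5. S5 bears a methyl group and the oxygen atom O7, drawn with a sulfur-oxygen double bond, and the drawing gives S5 a defined configuration.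

Which atoms take part? Five do: C1, C2, C9, S5 and O7. The dimethylamide group and the methyl group on S5 stand outside this set, and no bond within them changes.

What becomes of the bonds between these atoms that are neither made nor broken? C1-C9 rises to a double bond. C2-C1 drops to a single bond. S5-O7 drops to a single bond.

What shape do the reacting atoms take at the saddle point? There they form a ring of five atoms, running C1, C2, O7, S5, C9.

What is new in the product? C2 now bears O7, C9 is the methylene end of the alkene on C1, and S5 bears O7 and its methyl group, with no configuration drawn.

Geometries from B3LYP-D3(BJ)/def2-SVP; on them electronic energies in the gas phase, barriers from the reactant at its lowest located minimum. 15.1 kcal/mol at B3LYP/def2-SVP, 15.0 kcal/mol at B3LYP-D3(BJ)/def2-SVP: this step's barrier moves by -0.1 kcal/mol between the two. The class's own record, 99 steps computed alike: a median move of -0.8 kcal/mol, eight of ten from -1.5 kcal/mol to +0.1 kcal/mol: this step lies inside that span. For a next step of this class computed alike: add the class's median to the barrier at B3LYP/def2-SVP and allow for 0.9 kcal/mol: in eight of ten or more of these steps the sum lay that near the barrier at B3LYP-D3(BJ)/def2-SVP. For this step the sum is 14.3 kcal/mol and the barrier at B3LYP-D3(BJ)/def2-SVP 15.0 kcal/mol: 0.7 kcal/mol apart, within the allowance; with nothing added the two barriers lie 0.1 kcal/mol apart; this step is one of the 99 steps counted. With the geometries unchanged, a better level, ωB97M-V/def2-TZVP, gives this step a barrier of 26.6 kcal/mol.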